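`Br[C:5]#[N+:4][O-:9].CC/[CH:7]=[CH:1]\C`

Notes to self on the ring where the bonds change: five atoms, C5, N4 and O9 from `Br[C:5]#[N+:4][O-:9]`, plus C7 and C1 from `CC/[CH:7]=[CH:1]\C`. The reaction as drawn is `Br[C:5]#[N+:4][O-:9].CC/[CH:7]=[CH:1]\C>>CC[C@H:7]1[C:5](Br)=[N:4][O:9][C@H:1]1C`.

Reading it off the structures. C5 carries the bromine and is triply bonded to N4, which holds the formal positive charge. O9 holds the formal negative charge. In the alkene, C7 carries the ethyl group and C1 the methyl group. Two bonds form: C5-C7 is a new bond, and O9-C1 is a new bond. C5-N4 drops to a double bond. C7-C1 drops to a single bond. The product `CC[C@H:7]1[C:5](Br)=[N:4][O:9][C@H:1]1C` has a five-membered ring as drawn, with bromine still on C5 and no formal charges left.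

What I want to pin down here is one thing only. How high is the barrier of this single saddle point, and how does the quoted value depend on where the count starts, on the level, and on the medium?

Convention before any energy: energies are given in electronic energy at ωB97M-V/def2-TZVP//B3LYP-D3(BJ)/def2-SVP in the gas phase, unless something else is named, and a barrier is counted from the separated molecules.

With that convention the calculation gives a barrier of 10.3 kcal/mol in electronic energy above the separated molecules at ωB97M-V/def2-TZVP//B3LYP-D3(BJ)/def2-SVP in the gas phase.

Now the starting point of the count. What does the same saddle point give from the other zero? It shows a barrier of 13.8 kcal/mol in electronic energy above the complex of the two partners at ωB97M-V/def2-TZVP//B3LYP-D3(BJ)/def2-SVP in the gas phase. How far apart are the two zeros at the level of the geometry itself? In the optimised structures, counted from the complex of the two partners the barrier in electronic energy at B3LYP-D3(BJ)/def2-SVP in the gas phase is 5.1 kcal/mol higher than counted from the separated molecules. One caution: in a basis of this size each partner borrows the other's basis functions once the two are close, which lowers the complex and the transition state by a few kcal/mol against the separated molecules (basis-set superposition).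

Next the level of theory, geometries untouched. Side by side, the barrier in electronic energy above the separated molecules in the gas phase, always with the saddle point and the minima on both sides as optimised at B3LYP-D3(BJ)/def2-SVP, comes to 5.3 kcal/mol at B3LYP-D3(BJ)/def2-SVP, 10.1 kcal/mol at B3LYP/6-31G(d), 9.9 kcal/mol at ωB97X-D/def2-SVP, 12.1 kcal/mol at ωB97X-D/def2-TZVP and 10.3 kcal/mol at ωB97M-V/def2-TZVP. Written as shifts against the geometry's own level: in electronic energy in the gas phase, the change from B3LYP-D3(BJ)/def2-SVP to B3LYP/6-31G(d)//B3LYP-D3(BJ)/def2-SVP raises the barrier, counted from the separated molecules, by 4.8 kcal/mol. Keeping the basis but swapping the functional, in electronic energy in the gas phase, the change from B3LYP-D3(BJ)/def2-SVP to ωB97X-D/def2-SVP//B3LYP-D3(BJ)/def2-SVP raises the barrier, counted from the separated molecules, by 4.6 kcal/mol. For the third one, in electronic energy in the gas phase, the change from B3LYP-D3(BJ)/def2-SVP to ωB97X-D/def2-TZVP//B3LYP-D3(BJ)/def2-SVP raises the barrier, counted from the separated molecules, by 6.8 kcal/mol.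

Lastly the medium, which I keep separate from the level question. What does a continuum around the same geometries do to the number? For acetonitrile there are two models. Going from the gas phase to a conductor-like polarizable continuum model of acetonitrile at B3LYP-D3(BJ)/def2-SVP, in electronic energy, raises the barrier, counted from the separated molecules, by 1.6 kcal/mol. With the other model, going from the gas phase to the SMD (solvation model based on density) continuum model of acetonitrile at B3LYP-D3(BJ)/def2-SVP, in electronic energy, moves the barrier, counted from the separated molecules, by 0.9 kcal/mol, which counts as about the same. For toluene the same pair of models applies. Going from the gas phase to a conductor-like polarizable continuum model of toluene at B3LYP-D3(BJ)/def2-SVP, in electronic energy, moves the barrier, counted from the separated molecules, by 0.9 kcal/mol, which counts as about the same. And finally, going from the gas phase to the SMD (solvation model based on density) continuum model of toluene at B3LYP-D3(BJ)/def2-SVP, in electronic energy, moves the barrier, counted from the separated molecules, by 1.0 kcal/mol, which counts as about the same.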